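`[CH:2]#[N+:8][CH2-:4].CC(=O)O[CH:6]=[CH2:7]>>CC(=O)O[C@@H:6]1[CH:2]=[N:8][CH2:4][CH2:7]1`

`[CH:2]#[N+:8][CH2-:4].N#CC[CH:6]=[CH2:7]>>N#CC[C@H:6]1[CH:2]=[N:8][CH2:4][CH2:7]1`

One class holds both reactions shown: taken from left to right as drawn, either one is a 1,3-dipolar cycloaddition of a nitrile ylide to an alkene.

Same in both reactions: the nitrile ylide on the left-hand side, with N8 between C2 and C4, and beside it an alkene whose double bond joins C6 to the methylene end C7. On the right-hand side of each stands one molecule with a five-membered ring. Its ring runs C2, N8, C4, C7, C6. Two bonds form in both members, C2-C6 and C4-C7, and the C6-C7 double bond drops to a single bond. The carbon-nitrogen triple bond of the ylide is gone too, with a double bond in its place, and so are the formal charges. The one group that is changed sits on C6, an atom whose bonds change, on both sides. The acetoxy member has the acetoxy group there, attached through its single-bonded oxygen; the cyanomethyl member has the cyanomethyl group, attached through its methylene carbon. On the right-hand side that group stands on the ring carbon next to C2 and C7.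

Structures are not part of the comparison: reactants and products are those optimised at B3LYP-D3(BJ)/def2-SVP for both levels; which member has the lower, that is the more negative, reaction energy is said only for differences above 1.0 kcal/mol; both reaction energies are defined alike: the difference between the separate, relaxed molecules of the two sides, with the left-hand side subtracted; the four reaction energies are electronic energies, computed for the gas phase.

The reaction energies at B3LYP-D3(BJ)/def2-SVP are -69.3 kcal/mol (the acetoxy member) and -70.5 kcal/mol (the cyanomethyl member); the two differ by 1.2 kcal/mol, with the cyanomethyl member the lower.

At B3LYP-D3(BJ)/def2-TZVP the reaction energy of the acetoxy member is -65.4 kcal/mol and that of the cyanomethyl member -66.2 kcal/mol; with a difference of 0.8 kcal/mol no lower member is named.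

Run the cyanomethyl member's reaction forwards and the acetoxy member's backwards, on paper: the energy of that exchange is the cyanomethyl member's reaction energy less the acetoxy member's.

On going from B3LYP-D3(BJ)/def2-SVP to B3LYP-D3(BJ)/def2-TZVP the reaction energy of the acetoxy member shifts by +3.9 kcal/mol, the one of the cyanomethyl member by +4.3 kcal/mol; the difference between the two changes by 0.4 kcal/mol, from -1.2 kcal/mol to -0.8 kcal/mol.

Within the class (328 counted pairs from 315 reactions), by size, reaction energies shift by 5.0 kcal/mol in the median and differences change by 0.5 kcal/mol; eight in ten differences change by no more than 1.1 kcal/mol; 225 pairs can be ranked at B3LYP-D3(BJ)/def2-SVP, and at B3LYP-D3(BJ)/def2-TZVP the ranking is unchanged in 195, reversed in none and lost, as too close, in 30; this pair is one of the pairs counted for the class.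

Given a further pair from this class, the difference at B3LYP-D3(BJ)/def2-TZVP can be put equal to the one at B3LYP-D3(BJ)/def2-SVP, a rule that is off by 1.1 kcal/mol or less eight times out of ten; of the 225 ranked pairs the ranking survives in 195; for a single reaction energy the median shift is 5.0 kcal/mol: at least twice a difference's 0.5 kcal/mol; what is measured is the change of level, not the error of either level.

For this pair the rule is off by 0.4 kcal/mol, a miss within the 1.1 kcal/mol that covers eight pairs in ten; the ranking that can be given at B3LYP-D3(BJ)/def2-SVP, with the cyanomethyl member lower, is too close to call at B3LYP-D3(BJ)/def2-TZVP.

How often such an estimate holds was counted on some computed cases of the class; for further cases it may hold less often.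

With the geometries unchanged, a better level, ωB97M-V/def2-TZVP, gives reaction energies of -76.1 kcal/mol for the acetoxy member and -76.2 kcal/mol for the cyanomethyl member.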